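Both members start from one diene, `C[C:6](=[CH2:1])[C:5](F)=[CH2:7]`, with a methyl group on C6 and a fluorine on C5. The partner is an aldehyde: `FC(F)[CH:9]=[O:2]` in the difluoromethyl member and `CCC[CH:9]=[O:2]` in the propyl member. The one varied group stands on C9, the carbonyl carbon, which is one end of a forming bond.

Drawn for the difluoromethyl member, the reaction is `C[C:6](=[CH2:1])[C:5](F)=[CH2:7].FC(F)[CH:9]=[O:2]>>C[C:6]1=[C:5](F)[CH2:7][O:2][C@@H:9](C(F)F)[CH2:1]1`. Two bonds form, C1-C9 and C7-O2, and a six-membered ring containing oxygen closes. C6-C5 rises to a double bond. C1-C6, C5-C7 and C9-O2 each drop to a single bond.

What should the varied group do to the barrier? The forecaster assumed that the diene would act as the donor. It reasoned that reactivity would be set mainly by how low the empty orbital of the carbonyl sits. It expected the difluoromethyl group to pull electron density through the bonds and to lower that orbital. The propyl group should do the opposite and leave the aldehyde a sluggish partner. The forecaster concluded that the difluoromethyl member should have the lower barrier, by the amount expected when an unactivated aliphatic aldehyde becomes a strongly activated one.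

What follows is electronic energy at ωB97M-V/def2-TZVP on geometries from B3LYP-D3(BJ)/def2-SVP in the gas phase, with each barrier counted from the separated molecules, wherever nothing else is named. The blind forecast that the difluoromethyl member would have the lower barrier holds: the barrier in electronic energy above the separated molecules at ωB97M-V/def2-TZVP//B3LYP-D3(BJ)/def2-SVP in the gas phase for the difluoromethyl member, 21.2 kcal/mol, is lower than that for the propyl member, 30.2 kcal/mol. On the size of the gap, the blind forecast of 5.0 kcal/mol for the gap by which the difluoromethyl member would lie below the other, both barriers taken in electronic energy above the separated molecules at ωB97M-V/def2-TZVP//B3LYP-D3(BJ)/def2-SVP in the gas phase, came out 4.0 kcal/mol too small.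

How far apart do the two barriers stand? The barrier in electronic energy above the separated molecules at ωB97M-V/def2-TZVP//B3LYP-D3(BJ)/def2-SVP in the gas phase of the propyl member lies 9.0 kcal/mol above that of the difluoromethyl member.

Now to each transition state. The difluoromethyl member passes through an exo transition state whose reacting atoms form a ring of six atoms. The propyl member passes through an exo transition state with a ring of six reacting atoms as well. For the questions ahead, the bond orders are of Wiberg's kind, in the IAO basis and the charges are IAO charges, at B3LYP-D3(BJ)/def2-SVP.

The varied group stands on C9. The bond to ask about is C1-C9, with C7-O2 at the other end of the aldehyde. Does one of them run ahead in the difluoromethyl member? At the transition state of the difluoromethyl member, C7-O2 is less advanced than C1-C9.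

What charge sits on C9 in each member? The charge on C9 at the transition state of the propyl member, 0.16 e, is more positive than that at the transition state of the difluoromethyl member, 0.12 e.

How do the remaining measures of the two transition states compare? The two members are about the same in the mean share of their change in bond order that the two forming bonds have made, the charge on C1, the charge on C7, the charge on O2 and the synchronicity, all at the transition state.

Where on the path does the transition state stand? The transition state is central in both members.

Where does the step end for each member? The reaction energy in electronic energy between the separate, relaxed molecules of the two sides at ωB97M-V/def2-TZVP//B3LYP-D3(BJ)/def2-SVP in the gas phase for the propyl member, -26.3 kcal/mol, is higher than that for the difluoromethyl member, -32.9 kcal/mol.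

How do the two barriers read with the method that supplied the geometries? The barrier in electronic energy above the separated molecules at B3LYP-D3(BJ)/def2-SVP in the gas phase for the difluoromethyl member, 14.1 kcal/mol, is lower than that for the propyl member, 24.3 kcal/mol.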